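Let us begin with what the forecaster could see: the structures, the bonds that change, the level and the medium, and none of the numbers that we are about to read. We write the step on the board as it was given: `FC(F)[CH2:5][OH:3].COCC[CH:4]=[O:2]>>FC(F)[CH:5]=[O:3].COCC[CH2:4][OH:2]`. The step drawn here, read from left to right, is an uncatalysed transfer of two hydrogens from an alcohol to a carbonyl group. Partner A is `[OH:3][CH2:5]C(F)F`, which bears H5, O3, C5 and H3, and partner B is `COCC[CH:4]=[O:2]`, which bears O2 and C4.

Now we read the drawing slowly. H5 must leave C5 for C4, and H3 must leave O3 for O2. So H5-C4 and H3-O2 form, while H5-C5 and O3-H3 break. C5-O3 rises to a double bond, and C4-O2 drops to a single bond. C5 carries the difluoromethyl group, and C4 carries the methoxyethyl chain.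

From there the forecaster had only reasoning to go on. The forecaster pictured H5 moving like a hydride and H3 like a proton across a cyclic transition state with no metal to polarize the carbonyl. The forecaster reasoned that the difluoromethyl group would withdraw electrons and make H5 a poor hydride donor, which should raise the barrier. The forecaster judged the methoxyethyl chain too remote to do much, so the aldehyde should be an ordinary acceptor. For the geometry, the forecaster expected H5 to sit roughly midway between the two carbons. It reasoned that H3 should sit close to both oxygens, with the forming H3-O2 distance shorter than the forming H5-C4 distance because oxygen-hydrogen distances are shorter. The forecaster concluded that the symmetry of the exchange would keep the transition state central.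

Now we open the calculation, and we fix our terms: here the level is ωB97M-V/def2-TZVP//B3LYP-D3(BJ)/def2-SVP in the gas phase, energies are told in electronic energy and a barrier is measured from the separated molecules, save where something else is named.

How high is the climb? The calculation offers a barrier that comes to 20.6 kcal/mol above the separated molecules, in electronic energy at B3LYP-D3(BJ)/def2-SVP in the gas phase. Then we come to a barrier that comes to 30.6 kcal/mol above the separated molecules, in electronic energy at ωB97M-V/def2-TZVP//B3LYP-D3(BJ)/def2-SVP in the gas phase. The blind forecast of 33.0 kcal/mol for the barrier in electronic energy above the separated molecules at ωB97M-V/def2-TZVP//B3LYP-D3(BJ)/def2-SVP in the gas phase was 2.4 kcal/mol too high. Between the two ends of the step stands a 6.5 kcal/mol reaction energy between the separate, relaxed molecules of the two sides, in electronic energy at ωB97M-V/def2-TZVP//B3LYP-D3(BJ)/def2-SVP in the gas phase.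

What does the climb cost each partner? The electronic distortion energy of partner A at B3LYP-D3(BJ)/def2-SVP in the gas phase, 53.7 kcal/mol, is larger than that of partner B, 16.0 kcal/mol. The two partners, once distorted, meet with an electronic interaction energy of -49.2 kcal/mol between the two distorted partners at the transition state at B3LYP-D3(BJ)/def2-SVP in the gas phase.

Let us go to the hydrogens in flight. For the hydrogen travelling between the two carbons, the optimised structure has H5-C4 at 1.35 Å at the transition state. The forecast of 1.40 Å for H5-C4 was 0.05 Å too long, which counts as a hit. Next we take the hydrogen travelling between the two oxygens, where we read H3-O2 at 1.16 Å. The forecast of 1.20 Å for H3-O2 was 0.04 Å too long, which counts as a hit. The breaking bonds begin with H5-C5 at 1.11 Å at the reactant end of the path and O3-H3 at 0.97 Å. They reach H5-C5 at 1.33 Å at the transition state and O3-H3 at 1.23 Å.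

We leave the lengths now and turn to the electrons. The charges are IAO charges and the bond orders are of Wiberg's kind, in the IAO basis, at B3LYP-D3(BJ)/def2-SVP. Between the partners, partner A has given up 0.18 e of charge at the transition state, and partner B has taken up 0.18 e of charge at the transition state. On one carbon we see a charge of -0.06 e on C5 at the reactant end of the path and then a charge of 0.11 e on C5 at the transition state. On the other we see a charge of 0.29 e on C4 at the reactant end of the path and then a charge of 0.15 e on C4 at the transition state.

What about the bonds themselves? For the pair that forms, the bond order of H5-C4 at the transition state, 0.46, and that of H3-O2, 0.47, are about the same. For the pair that breaks, the bond order of O3-H3 at the transition state, 0.40, is smaller than that of H5-C5, 0.47. The two carbon-oxygen bonds show C5-O3 with a bond order of 1.33 at the transition state and C4-O2 with a bond order of 1.29.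

That leaves one question on the board: how far has each bond come on its way from one end of the path to the other? H5-C4 has made 49% of its change in bond order, and H3-O2 has made 54% of its change in bond order. H5-C5 has made 50% of its change in bond order, and O3-H3 has made 53% of its change in bond order. The four forming and breaking bonds have made 51% of their change in bond order on average. The blind forecast that the transition state would be central holds: the transition state is central.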